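On seeing `S(c1c(NC(C)(C)C)nc2[c:5](cc(C(F)(F)F)cc2n1)[Cl:6])(=O)(C)=O.c1cc(F)cc[c:3]1[O-:4]>>c1[c:3](ccc(F)c1)[O:4][c:5]1cc(cc2nc(c(nc12)NC(C)(C)C)S(=O)(C)=O)C(F)(F)F.[Cl-:6]`, the forecaster judged the activation at C5 to be real but not extreme. In kind, the step is an attack by an anion on an aromatic carbon that carries a halogen. In the 4-fluorophenoxide, O4 carries the formal negative charge and is bonded to C3. In the substrate, C5 bears Cl6, and the ring with the two nitrogen atoms carries a tert-butylamino group and a methylsulfonyl group on adjacent carbons. As drawn, C5-O4 forms and C5-Cl6 breaks.

The forecaster reasoned that the trifluoromethyl group would act on C5 by induction alone. It argued that the fused pyrazine ring and its sulfonyl group would pull density from the whole system, and that the amino group would partly offset this. The forecaster assumed that the phenoxide would be a soft, stabilised nucleophile, and that the para fluorine would change it little. Chloride was thought to be a good leaving group. The phenoxide was expected to lie close to the amino hydrogen in the reactants, and part of that stabilisation should be gone at the transition state. The forecaster concluded that the barrier would reflect this loss and the disturbance of the ring, offset by the electron-poor character of that ring. The forecaster pictured a transition state with C5-O4 largely formed and C5-Cl6 stretched modestly.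

Geometries and energies are those of a neural network potential, OrbMol v2. Gas-phase electronic energy is meant, counted from the partners' complex.

For the height of this step, the computation gives a barrier that comes to 27.1 kcal/mol. The blind guess of 19.0 kcal/mol for the barrier lay 8.1 kcal/mol too low. Across the whole step stands a reaction energy of -20.4 kcal/mol between the minima at either end, the products lying together as one complex. The barrier starts from one conformer and arrangement of the partners, and a lower one is not ruled out.

What do the bonds look like at the transition state? GFN2-xTB provided charges and Wiberg bond orders. The computed structure has C5-O4 with a bond order of 0.48 in the transition state, C5-Cl6 with a bond order of 0.93 and C3-O4 with a bond order of 1.18. Between the two partners, the 4-fluorophenoxide has given up electron density at the saddle point, and the substrate has taken up electron density at the saddle point.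

Now the lengths, with the new bond to oxygen taken up here. The product has C5-O4 at 1.37 Å at the product end. The saddle point shows C5-O4 at 1.80 Å at the transition state, and the guess of 1.88 Å for C5-O4 turned out 0.08 Å too long.

There remains the bond to the chlorine. The reactant has a C5-Cl6 distance of 1.74 Å at the path's start. The saddle point shows C5-Cl6 measuring 1.78 Å at the transition state, and the guess of 2.00 Å for C5-Cl6 turned out 0.22 Å too long. The potential approximates ωB97M-V in def2-TZVPD. To agree with DFT on like steps, the energy of the saddle point was lowered by three tenths of a kcal/mol.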